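Which bonds have to be made and which broken in this reaction, `O=C[C:4]([CH:5]=[C:3]=[O:8])=[O:10].C[C:6](C(F)(F)F)=[O:7]>>C[C@@:6]1(C(F)(F)F)[O:10][C:4](C=O)=[CH:5][C:3](=[O:8])[O:7]1`?

The step drawn here, read from left to right, is a [4+2] cycloaddition of an alpha-oxoketene with a carbonyl compound to a 1,3-dioxin-4-one.

What is each molecule? In the alpha-oxoketene `[O:8]=[C:3]=[CH:5][C:4](=[O:10])C=O`, C3 is the ketene carbon, C4 is the ketone carbon and O10 is the ketone oxygen. C5 is the carbon that lies between C3 and C4. The carbonyl compound `C[C:6](=[O:7])C(F)(F)F` is a ketone, with C6 as its carbonyl carbon and O7 as its oxygen. The product `C[C@]1(C(F)(F)F)OC(=O)C=C(C=O)O1` is the single molecule of the product side, and it holds a ring.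

Which bonds are new? Two bonds form, O10-C6 and C3-O7, and each is a carbon-oxygen single bond. The ring runs from C6 through O10, C4, C5, C3 and O7 back to C6.

Which bonds are gone? No pair of atoms loses its bond outright; what is gone are double bonds. O10-C4 drops to a single bond, C5-C3 drops to a single bond, and C6-O7 drops to a single bond. C4-C5 rises to a double bond, and this is the carbon-carbon double bond of the ring.

What else sits at the reacting atoms? C4 carries a formyl group and C5 carries a hydrogen. C6 carries a methyl group and a trifluoromethyl group; in the product it is a stereocentre, drawn as one enantiomer.

Throughout this class two molecules become one; a reaction energy here is the product side's energy less the reactant side's, taken between the separate, relaxed molecules of the two sides; the level is B3LYP-D3(BJ)/def2-SVP in the gas phase, for geometries and harmonic frequencies too; free energies are for ideal gases at 298.15 K, each species at 1 atm.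

For this step the calculation gives a reaction energy of -29.1 kcal/mol in electronic energy and of -10.1 kcal/mol in free energy: its correction is +19.0 kcal/mol.

Two molecules end as one, so free motion has turned into vibration: the entropy term alone comes to +15.9 kcal/mol; the remaining +3.1 kcal/mol of the correction comes from zero-point energy and thermal enthalpy.

Taking every class together, over 22,021 computed steps in which two molecules become one, none larger than 28 non-hydrogen atoms, the median correction is +18.1 kcal/mol, four in five from +16.1 kcal/mol to +19.7 kcal/mol; a step of an unknown class can go by this: add 18.1 kcal/mol to its electronic reaction energy, give or take 2.0 kcal/mol. That count is mostly of cycloadditions, though, and a whole class of any kind can lie outside its margin, often at about 15 kcal/mol.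

Counting this class alone, 473 steps give a median correction of +19.7 kcal/mol, four in five between +18.8 kcal/mol and +20.5 kcal/mol; the step told here stands inside that range.

The class's rule gives a further step's reaction energy in free energy as its electronic reaction energy plus 19.7 kcal/mol, give or take 0.9 kcal/mol (how far that range reaches from its median); such a margin covers the correction alone and says nothing of how accurate either reaction energy is.

For this step the count of molecules alone leads to -11.0 kcal/mol, the calculation to -10.1 kcal/mol: a gap of 0.9 kcal/mol, inside the count's margin of 2.0 kcal/mol.

With the class known, -29.1 kcal/mol plus 19.7 kcal/mol comes to -9.4 kcal/mol, which leaves 0.7 kcal/mol to the computed -10.1 kcal/mol, inside the class's margin of 0.9 kcal/mol; here the class's rule comes nearer.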